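The question is how high the barrier of the step `c1cc(ccc1)COc1ccc(cc1)C[N:3]([C@@H](CC)C(=O)N)CCC[CH2:8][Br:2]>>c1(ccc(C[N+:3]2([CH2:8]CCC2)[C@H](C(N)=O)CC)cc1)OCc1ccccc1.[Br-:2]` stands, and how long N3-C8 and C8-Br2 are at its transition state.

On first sight of the structures the forecaster reasoned that N3 would attack C8 from the back side and expel bromide. The step is a displacement of bromide by an amine of the same chain, which closes a ring. The forecaster argued that the step would separate charge from a neutral molecule. It reasoned that in the gas phase only the mutual attraction of the developing ions and nearby contacts would stabilise them. It judged that this separation would carry a high intrinsic cost. The forecaster thought that the branched carbon and the benzyl group would hinder the nitrogen, and that the adjacent amide group would slightly reduce its donating power. It judged the ring closure favourable, and it thought that a five-membered ring would tolerate a nonlinear arrangement of N3, C8 and bromine. The forecaster expected the amide hydrogens to reach toward the departing bromide in a weak contact, which should lower the barrier noticeably. It reasoned that folding the reactant could cost some free energy. The forecaster concluded that the barrier would be the balance of charge separation against ring closure and amide assistance.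

The forecaster pictured a late transition state, with much of the charge transferred to the departing bromide. It expected the carbon-bromine bond to be strongly stretched from its normal length. It expected N3-C8 to be moderately long but well developed, somewhat loosened by the ring constraint and the hindrance at nitrogen.

The origin of energies and geometries is OrbMol v2, which is a neural network potential. In this answer, the scale is gas-phase free energy (298 K and 1 atm, low modes treated after Grimme), from the reactant-side minimum. The computation returns a barrier of 27.5 kcal/mol. The blind forecast of 24.0 kcal/mol for the barrier ended up 3.5 kcal/mol too low. Next comes a reaction energy of 6.9 kcal/mol from the first minimum to the last, where the products lie together as an ion pair. The path started from one initial conformer.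

Now the two bonds. Wiberg bond orders are those of GFN2-xTB. The optimised structure has N3-C8 with a bond order of 0.33 at the saddle point and C8-Br2 with a bond order of 0.55. The breaking bond appears with C8-Br2 at 1.96 Å in the path's first minimum and C8-Br2 measuring 2.50 Å at the saddle. The guess of 2.55 Å for C8-Br2 ended up 0.05 Å too long. The forming bond comes with an N3-C8 distance of 1.53 Å at the product end and N3-C8 measuring 2.04 Å in the transition state. The forecast of 2.08 Å for N3-C8 proved 0.04 Å too long. The potential mimics ωB97M-V with def2-TZVPD. The reaction energy is uphill only because nothing solvates the ions in the gas phase: in a polar solvent such a ring closure runs downhill, to the ammonium salt.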